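In the reactant `C/[CH:9]=[N+:3](/C(N)=O)[O-:2]`, C9 is a carbon of a double bond that carries one hydrogen and a methyl group. Its partner N3 bears a formal positive charge and holds two further groups: the oxide oxygen O2, with a formal negative charge, and the carbonyl carbon of a primary amide group. O2 is bonded to N3 alone, and C9 and O2 are both neighbours of N3 while having no bond to each other. In the product `C[CH:9]1[O:2][N:3]1C(N)=O` that gap is closed, so the three atoms make up a ring in which every bond is drawn single and no formal charge remains. The methyl group stays on C9 and the amide group stays on N3.

The list of changes read from the two drawings is short. The C9-O2 bond forms. The C9-N3 bond drops to a single bond. No atom leaves the molecule and none is transferred, so the step is an isomerisation within one molecule. At the saddle point the reacting atoms C9, N3 and O2 form a ring of three atoms.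

The saddle point and the minima on both sides of it were optimised at B3LYP-D3(BJ)/def2-SVP in the gas phase. Every other level is applied as a single point to these structures. Two questions are then open. How high is the barrier of this ring closure at each of the levels? How large is the energy difference between the open and the closed isomer at each of them?

A convention comes before the values: energies are given in electronic energy at B3LYP-D3(BJ)/def2-SVP in the gas phase, unless something else is named, and a barrier is counted from the minimum at the reactant end of the path. For the ring closure, keeping the structures of the saddle point and of the minima on both sides as B3LYP-D3(BJ)/def2-SVP gave them, the barrier in electronic energy above the minimum at the reactant end of the path in the gas phase is 51.5 kcal/mol at B3LYP-D3(BJ)/def2-SVP, 51.4 kcal/mol at B3LYP/def2-SVP, 50.6 kcal/mol at M06-2X/def2-TZVP and 47.9 kcal/mol at ωB97M-V/def2-TZVP.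

The reaction energies are taken in the same order of levels. The geometry's own level yields a reaction energy in electronic energy between the minima at the two ends of the path at B3LYP-D3(BJ)/def2-SVP in the gas phase that comes to 15.9 kcal/mol. With the dispersion term left out, the calculation finds a reaction energy in electronic energy between the minima at the two ends of the path at B3LYP/def2-SVP//B3LYP-D3(BJ)/def2-SVP in the gas phase that comes to 15.4 kcal/mol. The next single point returns a reaction energy in electronic energy between the minima at the two ends of the path at M06-2X/def2-TZVP//B3LYP-D3(BJ)/def2-SVP in the gas phase that comes to 8.5 kcal/mol. The remaining one has a reaction energy in electronic energy between the minima at the two ends of the path at ωB97M-V/def2-TZVP//B3LYP-D3(BJ)/def2-SVP in the gas phase that comes to 8.9 kcal/mol.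

What is left is how each barrier stands against that of the geometry's own level. As for the dispersion term, at B3LYP-D3(BJ)/def2-SVP, in electronic energy, the D3(BJ) dispersion term moves the barrier, counted from the minimum at the reactant end of the path, by 0.1 kcal/mol, which counts as about the same. For the first of the two remaining levels, in electronic energy in the gas phase, the change from B3LYP-D3(BJ)/def2-SVP to M06-2X/def2-TZVP//B3LYP-D3(BJ)/def2-SVP moves the barrier, counted from the minimum at the reactant end of the path, by 0.9 kcal/mol, which counts as about the same. For the second of them, in electronic energy in the gas phase, the change from B3LYP-D3(BJ)/def2-SVP to ωB97M-V/def2-TZVP//B3LYP-D3(BJ)/def2-SVP lowers the barrier, counted from the minimum at the reactant end of the path, by 3.7 kcal/mol.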